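`O=[C:1]1[O:2][CH2:4][CH:7]=[CH:8][C@@H:3]1c1ncco1>>O=[C:1]=[O:2].c1coc(/[CH:3]=[CH:8]/[CH:7]=[CH2:4])n1`

`O=[C:1]1[O:2][CH2:4][CH:7]=[CH:8][C@H:3]1C1CC1>>O=[C:1]=[O:2].C1CC1/[CH:3]=[CH:8]/[CH:7]=[CH2:4]`

As drawn, from left to right, either reaction is a retro-hetero-Diels-Alder loss of carbon dioxide from a 3,6-dihydro-2-pyranone to a diene.

What stays the same in both reactions is the ring and every bond change within it. In the oxazol-2-yl member and the cyclopropyl member alike, the reactant is a six-membered lactone whose ring runs C1, O2, C4, C7, C8, C3 and back to C1. C1 is the carbonyl carbon, O2 the ring oxygen, C4 a methylene carbon, C7 and C8 the carbons of the ring double bond, and C3 a ring carbon bearing one hydrogen and the substituent. Two bonds break, C3-C1 and C4-O2. C3-C8 rises to a double bond, C7-C4 rises to a double bond, O2-C1 rises to a double bond, and C8-C7 drops to a single bond. The one group that is changed sits on C3, an atom that loses a bond. In the oxazol-2-yl member it is a five-membered ring of three carbons, one oxygen and one nitrogen, attached through the carbon between the oxygen and the nitrogen. In the cyclopropyl member it is a three-membered carbon ring, attached through one of its carbons. C1, O2 and the carbonyl oxygen make up carbon dioxide, a product of both reactions. The other product is a diene whose carbon chain runs C3, C8, C7, C4, with the group on the chain end C3 and the C3-C8 double bond drawn trans.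

A barrier means, for both members, the height above the reactant at its lowest located minimum; the geometries come from B3LYP-D3(BJ)/def2-SVP for both levels; a gap is called only where it is larger than 1.0 kcal/mol; the kind of energy and the medium stay the same throughout: electronic energy, in the gas phase.

The barriers at B3LYP-D3(BJ)/def2-SVP are 35.3 kcal/mol for the oxazol-2-yl member and 38.8 kcal/mol for the cyclopropyl member, a gap of 3.5 kcal/mol with the oxazol-2-yl member as the lower.

At ωB97M-V/def2-TZVP the barrier is 41.4 kcal/mol for the oxazol-2-yl member and 44.3 kcal/mol for the cyclopropyl member; the oxazol-2-yl member's is the lower by 2.9 kcal/mol.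

With the change of level the oxazol-2-yl member's barrier moves by +6.1 kcal/mol and the cyclopropyl member's by +5.5 kcal/mol; the cyclopropyl member's barrier less the oxazol-2-yl member's makes a gap of +3.5 kcal/mol before the change and of +2.9 kcal/mol after, a move of 0.6 kcal/mol.

Among 387 counted pairs that 306 reactions of the class form, the same change of level moves a barrier by 5.7 kcal/mol in the median and a pair's gap by 0.6 kcal/mol, sizes without sign; eight of ten gaps move by 1.3 kcal/mol or less; where the gap is called at B3LYP-D3(BJ)/def2-SVP, in 267 pairs, the order holds at ωB97M-V/def2-TZVP in 226, turns in none and is too close to call in 41; the count holds this pair too.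

Where a further pair of the class comes in, take the gap at B3LYP-D3(BJ)/def2-SVP as the estimate of the gap at ωB97M-V/def2-TZVP, usually to within 1.3 kcal/mol; the barriers themselves move at least twice as far: 5.7 kcal/mol in the median against 0.6 kcal/mol; how true either level is lies outside these numbers.

Worked on this pair: a move of 0.6 kcal/mol, within the 1.3 kcal/mol that eight of ten keep; the order of the two holds, with the oxazol-2-yl member the lower at B3LYP-D3(BJ)/def2-SVP as at ωB97M-V/def2-TZVP.

How often such an estimate holds was counted on some computed cases of the class; for further cases it may hold less often.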